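`CCC[C:4]#[N+:6][CH-:5][C:7](C)=[CH2:9]>>CCC[C:4]1=[N:6][CH:5]=[C:7](C)[CH2:9]1`

`COC(=O)c1ccc([C:4]#[N+:6][CH-:5][C:7](C)=[CH2:9])cc1>>COC(=O)c1ccc([C:4]2=[N:6][CH:5]=[C:7](C)[CH2:9]2)cc1`

As drawn, from left to right, either reaction is a 1,5-electrocyclisation of a C-vinyl nitrile ylide.

Both the propyl member and the 4-(methoxycarbonyl)phenyl member carry the same open chain of five atoms, C4, N6, C5, C7 and C9, and the same methyl group on C7. In each reactant C4 is triply bonded to N6, which bears a formal positive charge. N6 is singly bonded to C5, a carbon with one hydrogen and a formal negative charge, and C5 is singly bonded to C7, which is doubly bonded to the terminal methylene carbon C9. The reaction joins the two ends of this chain: C4-C9 is the new bond, the one bond that forms as drawn, and none breaks. In the same step C5-C7 rises to a double bond, C7-C9 drops to a single bond, and C4-N6 drops to a double bond. Each product is a neutral five-membered ring with one nitrogen atom. The one group that is changed stands on C4, an atom that gains a bond. In the propyl member it is a straight three-carbon chain bound through its terminal carbon. In the 4-(methoxycarbonyl)phenyl member it is a benzene ring bound directly to C4, with a methyl ester para to that bond. In each product this group remains on C4, now a ring carbon doubly bonded to N6 and singly bonded to the ring methylene C9.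

No structure is optimised anew for the other kind of energy: geometries and harmonic frequencies are those of B3LYP-D3(BJ)/def2-SVP; all barriers here come from one level, B3LYP-D3(BJ)/def2-SVP, in the gas phase; two barriers that lie 1.0 kcal/mol or less apart count as too close to call; the zero of both barriers is the reactant at its lowest located minimum; to get the zero-point-corrected energy, the harmonic vibrations' zero-point energy is added to the electronic energy.

In electronic energy one finds a barrier of 14.1 kcal/mol for the propyl member and of 12.6 kcal/mol for the 4-(methoxycarbonyl)phenyl member; the gap is 1.5 kcal/mol, and the lower barrier is the 4-(methoxycarbonyl)phenyl member's.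

The barriers in the zero-point-corrected energy are 13.5 kcal/mol for the propyl member and 12.2 kcal/mol for the 4-(methoxycarbonyl)phenyl member: the two lie 1.3 kcal/mol apart, and the 4-(methoxycarbonyl)phenyl member has the lower barrier.

From electronic energy to the zero-point-corrected energy the propyl member's barrier moves by -0.6 kcal/mol and the 4-(methoxycarbonyl)phenyl member's by -0.4 kcal/mol: the gap (the 4-(methoxycarbonyl)phenyl member's barrier less the propyl member's) goes from -1.5 kcal/mol to -1.3 kcal/mol and so moves by 0.2 kcal/mol.

For the 112 pairs counted in this class, which 98 reactions make up, the sizes of the moves have these medians: 0.4 kcal/mol for a barrier, 0.1 kcal/mol for a gap; for eight of ten gaps the move is 0.3 kcal/mol or less; counted over the 57 pairs whose gap is called in electronic energy: the same order in the zero-point-corrected energy in 54, the other order in none, too close to call in 3; this pair is one of those counted.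

With a further pair of the class in view, carry the gap over from electronic energy to the zero-point-corrected energy unchanged and allow 0.3 kcal/mol, which covers eight cases of ten; a barrier by itself moves by 0.4 kcal/mol in the median, at least twice as far as a gap (0.1 kcal/mol); these numbers leave aside how near the harmonic treatment comes to the truth.

Worked on this pair: a move of 0.2 kcal/mol, within the allowance of 0.3 kcal/mol; the pair's order holds: the 4-(methoxycarbonyl)phenyl member has the lower barrier in electronic energy and in the zero-point-corrected energy.

How often such an estimate holds was counted on some computed cases of the class; for further cases it may hold less often.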